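On the alkene side of `[CH:5]#[N+:9][NH-:3].CCC(=O)[C:1](C)=[CH2:7]>>CCC(=O)[C@@:1]1(C)[CH:5]=[N:9][NH:3][CH2:7]1`, C1 carries a methyl group and the carbonyl group of an ethyl ketone, and C1 is double-bonded to C7, a methylene end. On the other side stands a chain of three atoms: C5 bears one hydrogen, N9 in the middle bears the formal positive charge, and N3 bears one hydrogen and the formal negative charge. Two bonds form, C5-C1 and N3-C7, while C1-C7 drops to a single bond and C5-N9 drops from a triple to a double bond. The product has a ring of five atoms.

The step drawn here, read from left to right, is a 1,3-dipolar cycloaddition of a nitrile imine to an alkene.

What should the structures lead one to think? The forecaster reasoned that the ketone on C1 would lower the alkene's empty orbital and narrow the gap to the dipole's filled orbital. It reasoned that the methyl group on C1 would work against this a little. The forecaster judged that a small unsubstituted dipole would pay few penalties. The barrier was expected to be typical of a reactive dipole meeting an activated alkene. For the overall energy, the forecaster reasoned that two pi bonds would be traded for two sigma bonds. It also reasoned that a high-energy dipole would be consumed and that a stable ring would result.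

How high is the barrier, then? Unless something else is named, barriers are counted from the separated molecules and given in electronic energy, in the gas phase, at ωB97M-V/def2-TZVP//B3LYP-D3(BJ)/def2-SVP. At the saddle point the ketone's carbonyl group is s-cis to the C1-C7 double bond, and the reacting atoms form a ring of five atoms. The calculation finds a 7.0 kcal/mol barrier at ωB97M-V/def2-TZVP//B3LYP-D3(BJ)/def2-SVP in the gas phase, in electronic energy, above the separated molecules. The blind forecast of 11.0 kcal/mol for the barrier in electronic energy above the separated molecules at ωB97M-V/def2-TZVP//B3LYP-D3(BJ)/def2-SVP in the gas phase turned out 4.0 kcal/mol too high.

Where does the count begin? The two partners may also start from the complex that they form. From that zero comes a 12.8 kcal/mol barrier at ωB97M-V/def2-TZVP//B3LYP-D3(BJ)/def2-SVP in the gas phase, in electronic energy, above the complex of the two partners. The geometry's own level has its count of this gap as well. Counted from the complex of the two partners the barrier in electronic energy at B3LYP-D3(BJ)/def2-SVP in the gas phase is 8.1 kcal/mol higher than counted from the separated molecules. One caution: in a basis of this size each partner borrows the other's basis functions once the two are close, which lowers the complex and the transition state by a few kcal/mol against the separated molecules (basis-set superposition).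

How far does the number move with the level of theory? Level after level on the same structures (the saddle point and the minima on both sides, from B3LYP-D3(BJ)/def2-SVP), the barrier in electronic energy above the separated molecules in the gas phase reads 3.4 kcal/mol at B3LYP-D3(BJ)/def2-SVP, 9.4 kcal/mol at B3LYP/6-31G(d), 6.8 kcal/mol at ωB97X-D/6-311+G(d,p), 9.0 kcal/mol at ωB97X-D/def2-TZVP and 7.0 kcal/mol at ωB97M-V/def2-TZVP. Set against B3LYP-D3(BJ)/def2-SVP, B3LYP/6-31G(d)//B3LYP-D3(BJ)/def2-SVP raises the barrier, counted from the separated molecules, by 6.0 kcal/mol; both barriers are in electronic energy in the gas phase. In the same way, set against B3LYP-D3(BJ)/def2-SVP, ωB97X-D/6-311+G(d,p)//B3LYP-D3(BJ)/def2-SVP raises the barrier, counted from the separated molecules, by 3.4 kcal/mol; both barriers are in electronic energy in the gas phase. Likewise, set against B3LYP-D3(BJ)/def2-SVP, ωB97X-D/def2-TZVP//B3LYP-D3(BJ)/def2-SVP raises the barrier, counted from the separated molecules, by 5.6 kcal/mol; both barriers are in electronic energy in the gas phase.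

What does a surrounding medium do? Going from the gas phase to a conductor-like polarizable continuum model of acetonitrile at B3LYP-D3(BJ)/def2-SVP, in electronic energy, raises the barrier, counted from the separated molecules, by 1.3 kcal/mol, and going from the gas phase to the SMD (solvation model based on density) continuum model of acetonitrile at B3LYP-D3(BJ)/def2-SVP, in electronic energy, moves the barrier, counted from the separated molecules, by 0.7 kcal/mol: the two values count as about the same. A second solvent comes next. Going from the gas phase to a conductor-like polarizable continuum model of toluene at B3LYP-D3(BJ)/def2-SVP, in electronic energy, moves the barrier, counted from the separated molecules, by 0.7 kcal/mol: the two values count as about the same, and going from the gas phase to the SMD (solvation model based on density) continuum model of toluene at B3LYP-D3(BJ)/def2-SVP, in electronic energy, moves the barrier, counted from the separated molecules, by 0.2 kcal/mol: the two values count as about the same.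

Where does the step lead? The path closes with a -58.2 kcal/mol reaction energy at ωB97M-V/def2-TZVP//B3LYP-D3(BJ)/def2-SVP in the gas phase, in electronic energy, between the minima at the two ends of the path. The geometry's own level shows a -50.5 kcal/mol reaction energy at B3LYP-D3(BJ)/def2-SVP in the gas phase, in electronic energy, between the minima at the two ends of the path. The separate molecules show a -64.6 kcal/mol reaction energy at ωB97M-V/def2-TZVP//B3LYP-D3(BJ)/def2-SVP in the gas phase, in electronic energy, between the separate, relaxed molecules of the two sides. The blind forecast of -52.0 kcal/mol for the reaction energy in electronic energy between the separate, relaxed molecules of the two sides at ωB97M-V/def2-TZVP//B3LYP-D3(BJ)/def2-SVP in the gas phase turned out 12.6 kcal/mol too high.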